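`C[N:6]=[CH2:1].C=C=[CH:7][NH2:8]`

Four bonds to hydrogen carry this step: C1-H8 forms and N6-H7 forms, while N8-H8 breaks and C7-H7 breaks. The whole reaction reads `C[N:6]=[CH2:1].C=C=[CH:7][NH2:8]>>C[NH:6][CH3:1].C=C=[C:7]=[NH:8]`. In the imine `C[N:6]=[CH2:1]`, C1 and N6 are joined by a double bond, and each of the two atoms takes up one hydrogen. Both hydrogens come from `C=C=[CH:7][NH2:8]`, where H8 sits on the nitrogen N8 and H7 on the neighbouring carbon C7. In the drawn structures C1-N6 drops to a single bond, which gives the amine `C[NH:6][CH3:1]`, and C7-N8 rises to a double bond, which leaves `C=C=[C:7]=[NH:8]` with three double bonds in a row. At the saddle point the reacting atoms C1, H8, N8, C7, H7 and N6 form a ring of six atoms.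

The saddle point and the minima on both sides of it were optimised at B3LYP-D3(BJ)/def2-SVP in the gas phase; every other level discussed below is a single point on those geometries. What the case can show is limited to these levels and this one saddle point. How high is the barrier to this double hydrogen transfer, and what does the step cost overall? By how much does the answer differ between the levels? As to the convention, barriers are counted from the separated molecules; unless something else is named they are given in electronic energy, in the gas phase, at B3LYP-D3(BJ)/def2-SVP.

For the climb to the saddle point the optimisation yields a 40.5 kcal/mol barrier in electronic energy above the separated molecules at B3LYP-D3(BJ)/def2-SVP in the gas phase. Across the step it yields a reaction energy in electronic energy between the separate, relaxed molecules of the two sides at B3LYP-D3(BJ)/def2-SVP in the gas phase that comes to 6.8 kcal/mol.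

Next is the level of the same name without the dispersion term, which gives a 45.4 kcal/mol barrier in electronic energy above the separated molecules at B3LYP/def2-SVP//B3LYP-D3(BJ)/def2-SVP in the gas phase. Set against the geometry's own level, going from B3LYP-D3(BJ)/def2-SVP to B3LYP/def2-SVP//B3LYP-D3(BJ)/def2-SVP, in electronic energy in the gas phase, raises the barrier, counted from the separated molecules, by 5.0 kcal/mol. The products stand here at a reaction energy in electronic energy between the separate, relaxed molecules of the two sides at B3LYP/def2-SVP//B3LYP-D3(BJ)/def2-SVP in the gas phase that comes to 6.7 kcal/mol.

The two remaining levels share another basis set. One of them returns a 52.2 kcal/mol barrier in electronic energy above the separated molecules at M06-2X/def2-TZVP//B3LYP-D3(BJ)/def2-SVP in the gas phase, along with a reaction energy in electronic energy between the separate, relaxed molecules of the two sides at M06-2X/def2-TZVP//B3LYP-D3(BJ)/def2-SVP in the gas phase that comes to 8.7 kcal/mol. As for the shift, going from B3LYP-D3(BJ)/def2-SVP to M06-2X/def2-TZVP//B3LYP-D3(BJ)/def2-SVP, in electronic energy in the gas phase, raises the barrier, counted from the separated molecules, by 11.8 kcal/mol.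

The other single point returns a 56.5 kcal/mol barrier in electronic energy above the separated molecules at ωB97M-V/def2-TZVP//B3LYP-D3(BJ)/def2-SVP in the gas phase. The two sides of the equation are separated by a reaction energy in electronic energy between the separate, relaxed molecules of the two sides at ωB97M-V/def2-TZVP//B3LYP-D3(BJ)/def2-SVP in the gas phase that comes to 9.7 kcal/mol. Against the level of the optimisation, going from B3LYP-D3(BJ)/def2-SVP to ωB97M-V/def2-TZVP//B3LYP-D3(BJ)/def2-SVP, in electronic energy in the gas phase, raises the barrier, counted from the separated molecules, by 16.0 kcal/mol.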